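Bonds to make and break in `C[CH:7]1[C:8](=O)[CH2:3]1>>C[CH2:7][CH:3]=[C:8]=O`: C7-H3 is the one to make, C3-H3 and C7-C8 the two to break. The bonds that change in this step: a carbon-hydrogen bond forms, a carbon-carbon bond breaks, a carbon-hydrogen bond breaks and a carbon-carbon single bond becomes a double bond; the members of its class, steps that start from one molecule, drawn from two public data sets and recomputed here, share this pattern. Of a structure only the changing bonds, and which of them have an atom in common, decide on membership; 10 non-hydrogen atoms is the largest member's size. The reactant is a cyclopropanone with one methyl group on the ring. Its three-membered ring is made of C3, C7 and C8. C8 is the carbonyl carbon, bonded to both other ring atoms and doubly bonded to oxygen. C7 carries the methyl group and one hydrogen. C3 carries two hydrogens, and H3 is one of them. C3 and C7 are directly bonded, so H3 travels between neighbouring ring atoms. Breaking C7-C8 opens the ring at the bond between the methyl-bearing carbon and the carbonyl carbon. C3-C8 rises to a double bond. The product is ethylketene, an open chain: C8 now has two double bonds, one to C3 and one to oxygen, C3 bears a single hydrogen and the ethyl group, and C7 has become the methylene of that ethyl group, with the former H3 as one of its two hydrogens. Electronic energies in the gas phase, barriers from the minimum at the reactant end of the path; both levels on geometries from B3LYP-D3(BJ)/def2-SVP. Between B3LYP-D3(BJ)/def2-SVP and ωB97M-V/def2-TZVP this step's barrier moves by -1.5 kcal/mol: from 55.8 kcal/mol to 54.3 kcal/mol. The 309 steps of its class computed alike show +2.7 kcal/mol in the median for that change, eight of ten between +0.1 kcal/mol and +5.4 kcal/mol: this step lies under the lower end of that span. What to allow for on a next step of this class computed alike: 2.7 kcal/mol around the barrier at B3LYP-D3(BJ)/def2-SVP with the class's median added, as in eight of ten or more of these steps. With nothing added this step's barriers at B3LYP-D3(BJ)/def2-SVP and at ωB97M-V/def2-TZVP lie 1.5 kcal/mol apart; the sum with the median, 58.5 kcal/mol, is 4.2 kcal/mol off, outside the allowance; on this step the median added makes the miss larger, not smaller. This step is itself among the 309 steps counted.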